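`CC(C)/[N:8]=[CH:4]/[O:2][C:9](C)=O>>CC(C)[N:8]([C:9](C)=O)[CH:4]=[O:2]`

`C[Si](C)(C)C/[N:8]=[CH:4]/[O:2][C:9](C)=O>>C[Si](C)(C)C[N:8]([C:9](C)=O)[CH:4]=[O:2]`

Read from left to right, both reactions drawn here are of one class: each is a Mumm rearrangement.

Only the group on N8 differs between the two reactants: the isopropyl member carries an isopropyl group there, the (trimethylsilyl)methyl member a (trimethylsilyl)methyl group. In the isopropyl member the carbon bonded to N8 bears two methyl groups and one hydrogen; in the (trimethylsilyl)methyl member it is a methylene carbon bonded to a silicon atom, and that silicon bears three methyl groups. The rest of the chain is common to both. N8 is double-bonded to C4, C4 bears one hydrogen and is single-bonded to O2, and O2 is bonded to C9, the carbonyl carbon of an acetyl group. In both reactions N8-C9 forms and O2-C9 breaks, which carries the acetyl group from O2 to N8. In the same step C4-N8 drops to a single bond and C4-O2 rises to a double bond. The varied group stands directly on a reacting atom: N8 gains a bond to C9 and keeps its bond to that group. Each product has three groups on N8: the acetyl group, a formyl group made up of C4 and O2, and the group that varies.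

The kind of energy and the medium stay the same throughout: electronic energy, in the gas phase; both levels are asked on one set of geometries, optimised at B3LYP-D3(BJ)/def2-SVP; the two barriers have one kind of zero: the reactant at its lowest located minimum; no lower barrier is named where the two lie within 1.0 kcal/mol.

For the isopropyl member the barrier at B3LYP-D3(BJ)/def2-SVP is 23.5 kcal/mol, for the (trimethylsilyl)methyl member it is 20.6 kcal/mol, a gap of 2.9 kcal/mol with the (trimethylsilyl)methyl member as the lower.

The barriers at ωB97M-V/def2-TZVP are 25.5 kcal/mol for the isopropyl member and 22.5 kcal/mol for the (trimethylsilyl)methyl member; the (trimethylsilyl)methyl member's is the lower by 3.0 kcal/mol.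

From B3LYP-D3(BJ)/def2-SVP to ωB97M-V/def2-TZVP the isopropyl member's barrier moves by +2.0 kcal/mol and the (trimethylsilyl)methyl member's by +1.9 kcal/mol; the (trimethylsilyl)methyl member's barrier less the isopropyl member's makes a gap of -2.9 kcal/mol before the change and of -3.0 kcal/mol after, a move of 0.1 kcal/mol.

Over 136 counted pairs, made of 109 reactions of this class, the same change of level moves a barrier by 1.9 kcal/mol in the median and a pair's gap by 0.5 kcal/mol, sizes without sign; eight of ten gaps move by 0.9 kcal/mol or less; counted over the 70 pairs whose gap is called at B3LYP-D3(BJ)/def2-SVP: the same order at ωB97M-V/def2-TZVP in 63, the other order in none, too close to call in 7; this pair is among those counted.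

When a further pair of the class is taken up, the gap at ωB97M-V/def2-TZVP is estimated as the gap at B3LYP-D3(BJ)/def2-SVP, plus or minus 0.9 kcal/mol in eight cases of ten; a barrier by itself moves by 1.9 kcal/mol in the median, at least twice as far as a gap (0.5 kcal/mol); these numbers leave aside how near either level comes to the truth.

Worked on this pair: a move of 0.1 kcal/mol, within the 0.9 kcal/mol that eight of ten keep; the pair's order holds: the (trimethylsilyl)methyl member has the lower barrier at B3LYP-D3(BJ)/def2-SVP and at ωB97M-V/def2-TZVP.

How often such an estimate holds was counted on some computed cases of the class; for further cases it may hold less often.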